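Which bonds change in the step `[CH:8]#[N+:1][NH-:7].C[Si](C)(C)[C:3]#[CH:4]>>C[Si](C)(C)[c:3]1[cH:8][n:1][nH:7][cH:4]1`, and what barrier does the calculation give for it?

In `[CH:8]#[N+:1][NH-:7]` the carbon C8 bears one hydrogen and the nitrogen N7 bears one hydrogen, and no further group stands on this molecule. The partner `[CH:4]#[C:3][Si](C)(C)C` carries a trimethylsilyl group on C3, joined through its silicon atom, and a hydrogen on C4. The step drawn here, read from left to right, is a 1,3-dipolar cycloaddition of a nitrile imine to an alkyne.

The nitrile imine is a chain of three heavy atoms, C8, N1 and N7. C8 is joined to the central N1 by a triple bond. N1 carries the positive formal charge and is joined by a single bond to N7, which carries the negative formal charge. In the alkyne, the triple bond C3-C4 joins the two reacting carbons, and one of them holds the silyl group while the other holds a hydrogen.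

Two bonds form, C8-C3 and N7-C4, so each end of the chain gains a bond to one alkyne carbon. The silyl-bearing C3 goes to the carbon end of the chain, and the hydrogen-bearing C4 goes to the nitrogen end. C8-N1 and C3-C4, each triple on the left of the arrow, are ring bonds on the right. At the saddle point the reacting atoms C8, N1, N7, C4 and C3 form a ring of five atoms.

The product `C[Si](C)(C)[c:3]1[cH:8][n:1][nH:7][cH:4]1` is a five-membered ring with two adjacent nitrogen atoms and no formal charges. In it C3 bears the trimethylsilyl group, C8, C4 and N7 each bear one hydrogen, and N1 bears none.

Electronic energies in the gas phase, barriers from the separated molecules; both levels on geometries from B3LYP-D3(BJ)/def2-SVP. 4.6 kcal/mol at B3LYP-D3(BJ)/def2-SVP, 6.7 kcal/mol at B3LYP-D3(BJ)/def2-TZVP: this step's barrier moves by +2.1 kcal/mol between the two. Over 103 steps of the class, computed alike, that change has a median of +2.5 kcal/mol; its middle eight tenths run from +2.0 kcal/mol to +3.6 kcal/mol: this step lies inside that span. For a next step of this class computed alike: add the class's median to the barrier at B3LYP-D3(BJ)/def2-SVP and allow for 1.1 kcal/mol: so near the sum came to the barrier at B3LYP-D3(BJ)/def2-TZVP in eight of ten or more of these steps. For this step too the sum came within the allowance: 7.1 kcal/mol, 0.4 kcal/mol from its barrier at B3LYP-D3(BJ)/def2-TZVP.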